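`CO[C:6]1=[CH:1]C[CH:3]=[CH:7]1.N#C/[CH:2]=[CH:9]/Cl`

At the saddle point the reacting atoms C1, C2, C9, C3, C7 and C6 close a ring of six atoms, and every bond that changes lies in it. The shape of this transition state is exo.

Which molecules bring these atoms? The diene `CO[C:6]1=[CH:1]C[CH:3]=[CH:7]1` carries C1, C6, C7 and C3, with a methoxy group on C6. The alkene `N#C/[CH:2]=[CH:9]/Cl` carries C2, which bears the cyano group, and C9, which bears the chlorine.

What happens to the bonds? C1-C2 forms and C3-C9 forms. C1-C6 drops to a single bond, C7-C3 drops to a single bond, and C2-C9 drops to a single bond. C6-C7 rises to a double bond. The outcome is the bicyclic product `CO[C:6]1=[CH:7][C@H:3]2C[C@@H:1]1[C@H:2](C#N)[C@H:9]2Cl`.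

Where do the geometries come from? The saddle point and the minima on both sides were optimised at B3LYP-D3(BJ)/def2-SVP in the gas phase. Every other level named below is a single point on those same geometries.

How is an energy counted in what comes next? Throughout, barriers are counted from the separated molecules; unless something else is named they are given in electronic energy, in the gas phase, at B3LYP-D3(BJ)/def2-SVP.

What does the step to another basis set do to the barrier of this one saddle point? Two other levels are at hand, and each is asked about in turn, starting from the geometry's own level.

What does the first of them do? Set against B3LYP-D3(BJ)/def2-SVP, B3LYP-D3(BJ)/6-31G(d)//B3LYP-D3(BJ)/def2-SVP lowers the barrier, counted from the separated molecules, by 1.1 kcal/mol, both in electronic energy in the gas phase.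

And the second one? Set against B3LYP-D3(BJ)/def2-SVP, B3LYP-D3(BJ)/def2-TZVP//B3LYP-D3(BJ)/def2-SVP raises the barrier, counted from the separated molecules, by 3.8 kcal/mol, both in electronic energy in the gas phase.

How high is the barrier itself at each of the three levels? The geometry's own level has a 10.5 kcal/mol barrier in electronic energy above the separated molecules at B3LYP-D3(BJ)/def2-SVP in the gas phase. The single points at the next level yield a 9.5 kcal/mol barrier in electronic energy above the separated molecules at B3LYP-D3(BJ)/6-31G(d)//B3LYP-D3(BJ)/def2-SVP in the gas phase. With the remaining level the calculation arrives at a 14.3 kcal/mol barrier in electronic energy above the separated molecules at B3LYP-D3(BJ)/def2-TZVP//B3LYP-D3(BJ)/def2-SVP in the gas phase.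

What is the energy of the whole reaction, from the two reactants to the product, in the same order of levels? The optimised structures themselves have a reaction energy of -30.8 kcal/mol in electronic energy between the separate, relaxed molecules of the two sides at B3LYP-D3(BJ)/def2-SVP in the gas phase. Next comes a reaction energy of -32.2 kcal/mol in electronic energy between the separate, relaxed molecules of the two sides at B3LYP-D3(BJ)/6-31G(d)//B3LYP-D3(BJ)/def2-SVP in the gas phase. The third value is a reaction energy of -24.4 kcal/mol in electronic energy between the separate, relaxed molecules of the two sides at B3LYP-D3(BJ)/def2-TZVP//B3LYP-D3(BJ)/def2-SVP in the gas phase. Outside that comparison, ωB97M-V/def2-TZVP, which benchmarks usually find more accurate, gives this step a barrier of 16.2 kcal/mol and a reaction energy of -34.3 kcal/mol on the same geometries.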